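Which bonds have to be made and broken, label by label, in `C[C:8]1=[CH:5][C:7](=O)[C@:3]1(C)C(F)F>>C/[C:8]([CH:5]=[C:7]=O)=[C:3](\C)C(F)F`? As drawn, from left to right, this step is an electrocyclic ring opening of a cyclobutenone to a vinylketene.

Start with the ring of the reactant, `C[C:8]1=[CH:5][C:7](=O)[C@:3]1(C)C(F)F`. How many atoms does it hold? Four: C3, C7, C5 and C8, with C3 bonded to both C7 and C8. The ring double bond lies between C5 and C8, and C7 is the carbonyl carbon. What sits on these atoms? C8 carries a methyl group, C5 carries one hydrogen, and C7 carries the carbonyl oxygen. C3 is the stereocentre of the molecule and bears a methyl group and a difluoromethyl group.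

Now take the changes one at a time. Which bond is lost? C7-C3 breaks, and this is the one bond in the step that breaks. Does a bond form between two atoms that were apart? None does: the remaining three changes are changes of order between atoms already bonded to each other. C7-C5 rises to a double bond. C8-C3 rises to a double bond. C5-C8 drops to a single bond. Every hydrogen and every substituent stays on the atom that carried it in the reactant.

What is new in the product, `C/[C:8]([CH:5]=[C:7]=O)=[C:3](\C)C(F)F`? You now have an open chain in place of the ring. C7 holds two double bonds, one to C5 and one to its oxygen, and C3 is an alkene carbon that has lost its stereocentre and keeps its methyl and difluoromethyl groups.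

Counted from the reactant at its lowest located minimum: electronic energies, gas phase, geometries from B3LYP-D3(BJ)/def2-SVP throughout. -0.3 kcal/mol: by so much this step's barrier moves from B3LYP/def2-SVP, 26.8 kcal/mol, to B3LYP-D3(BJ)/def2-SVP, 26.5 kcal/mol. In its class, 578 steps computed alike, the same change comes to -0.5 kcal/mol in the median and to between -1.3 kcal/mol and +0.1 kcal/mol in eight of ten: this step lies inside that span. A small median move, -0.5 kcal/mol: on a next step of this class computed alike allow for 0.8 kcal/mol around the barrier at B3LYP/def2-SVP with the median added: so near the sum came to the barrier at B3LYP-D3(BJ)/def2-SVP in eight of ten or more of these steps. For this step too the sum came within the allowance: 26.3 kcal/mol, 0.2 kcal/mol from its barrier at B3LYP-D3(BJ)/def2-SVP.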